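The drawing already says a good deal about the atoms that react: `CC/[CH:4]=[N+:9](/C)[CH2-:8].CO[C:6]#[C:7]C>>CC[C@@H:4]1[N:9](C)[CH2:8][C:7](C)=[C:6]1OC`. In `CC/[CH:4]=[N+:9](/C)[CH2-:8]`, C4 carries an ethyl group and a hydrogen and is doubly bonded to N9, N9 carries a methyl group and a formal positive charge, and C8 is a methylene end with a formal negative charge, singly bonded to N9. In `CO[C:6]#[C:7]C`, C6 and C7 are the two carbons of a triple bond; C6 carries a methoxy group and C7 a methyl group.

The step drawn here, read from left to right, is a 1,3-dipolar cycloaddition of an azomethine ylide to an alkyne.

The drawing fixes the pairing: the carbon with the ethyl group, C4, bonds to the carbon with the methoxy group, C6, and the methylene end, C8, bonds to the carbon with the methyl group, C7. Two bonds form, C4-C6 and C8-C7, and they close a ring of five atoms in `CC[C@H:4]1[C:6](OC)=[C:7](C)[CH2:8][N:9]1C`, which runs C4, N9, C8, C7, C6. In that ring C4-N9 drops to a single bond, and C6-C7, triple on the left, is drawn double on the right. C4 is drawn as a stereocentre there, with its ethyl group, its hydrogen, N9 and C6 around it. Every substituent named above stays on its atom.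

Energies and positions along the path come from the calculation. The setting, unless another is named: electronic energy, B3LYP-D3(BJ)/def2-SVP, the gas phase, with a barrier measured from the complex of the two partners. Here by bond order is meant the Wiberg bond order in the IAO basis.

The atoms to look at are C4 and C6, and C8 and C7, the pairs that the new bonds join. The point at 3% of the stretch of the path in which the bonds change has an electronic energy at B3LYP-D3(BJ)/def2-SVP in the gas phase of 4.2 kcal/mol above the complex of the two partners, with 2.68 Å for C4-C6 (bond order 0.06), 2.98 Å for C8-C7 (0.05). Where does the transition state lie? 25% of the stretch of the path in which the bonds change lies before the transition state. How far have the bond changes come there? Judged by how far the bond changes have come at the transition state, 17% on average (under 40% early, over 60% late), the transition state is early; the per cent of the stretch says where it lies on the way, which is another measure. And how high is the barrier? The calculation arrives at a barrier that comes to 6.0 kcal/mol above the complex of the two partners, in electronic energy at B3LYP-D3(BJ)/def2-SVP in the gas phase. Beside it stands a barrier that comes to 6.6 kcal/mol above the complex of the two partners, in electronic energy at ωB97M-V/def2-TZVP//B3LYP-D3(BJ)/def2-SVP in the gas phase.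

Along the path the bonds change in one stage. Toward the close of that stretch, attention returns to C4-C6 and C8-C7. The point at 97% of the stretch of the path in which the bonds change has an electronic energy at B3LYP-D3(BJ)/def2-SVP in the gas phase of 63.8 kcal/mol below the complex of the two partners, with 1.57 Å for C4-C6 (bond order 0.94), 1.66 Å for C8-C7 (0.93). From the point at 97% of that stretch the energy has 19.9 kcal/mol yet to fall to the minimum at the product end of the path. The step as a whole has a -83.7 kcal/mol reaction energy between the minima at the two ends of the path, in electronic energy at B3LYP-D3(BJ)/def2-SVP in the gas phase.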